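The forecaster's first look falls on the drawing: `C[C:5](=[O:9])/[CH:2]=[CH:6]\[O:8][C:4](=O)c1ccc(C#N)cc1>>C/[C:5]([O:9][C:4](=O)c1ccc(C#N)cc1)=[CH:2]/[CH:6]=[O:8]`. As drawn, from left to right, this step is a 1,5-shift of an acyl group between the two oxygens of an enol ester of a 1,3-dicarbonyl compound.

I fix the atoms before anything else. C4 is the carbonyl carbon of the ester, and it carries the ring with the cyano group. O8 is bound to C6. O9 is double-bonded to C5, and C5 carries the methyl group. C2 stands between C5 and C6. O9-C4 forms. O8-C4 breaks. C5-C2 rises to a double bond. C6-O8 rises to a double bond. O9-C5 drops to a single bond. C2-C6 drops to a single bond.

Now the forecast. The forecaster reasoned that C4 could pass from O8 to O9 within one molecule. It pictured C4 partly bound to both oxygens at the transition state. The forecaster assumed that the double bonds of the chain would shift in the same motion. It thought that this motion would need no charge separation of note. It reasoned that C4 would have to pyramidalize. Both carbon-oxygen bonds would have to be long and weak at the same moment, and the barrier should pay for that. The forecaster argued that the cyano group should make C4 more receptive to O9. It expected the methyl on C5 to make O9 a somewhat better nucleophile. The forecaster judged that these effects would tune the barrier modestly.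

The forecaster would then compare the two ends. It reasoned that the reactant held a free methyl ketone and the ester on the less substituted end of the chain. It reasoned that the product held a free aldehyde and the ester on the more substituted end. The forecaster judged that these would roughly balance, so the transition state should be nearly symmetric. The two carbon-oxygen bonds should then be long and of similar length. The forecaster concluded that the geometry would be central.

I go to the calculation, and I start with the saddle point. It has a single imaginary frequency of 400i cm-1.

I take the breaking bond now. The path opens with O8-C4 at 1.38 Å at the reactant end of the path. The optimised saddle point has O8-C4 at 1.73 Å at the transition state. The forecast of 1.98 Å for O8-C4 came out 0.25 Å too long.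

Next, the forming bond. The path closes with O9-C4 at 1.38 Å at the product end of the path. The saddle point has O9-C4 at 1.73 Å at the transition state. The forecast of 2.02 Å for O9-C4 came out 0.29 Å too long.

I move from lengths to electrons. The charges are IAO charges and the bond orders are of Wiberg's kind, in the IAO basis, at B3LYP-D3(BJ)/def2-SVP. Along the chain the saddle point carries a bond order of 1.34 for C5-C2 at the transition state and a bond order of 1.42 for C6-O8. Beside them stand a bond order of 1.40 for O9-C5 and a bond order of 1.40 for C2-C6.

Then the three atoms at the centre. The path opens with O9 with a charge of -0.42 e at the reactant end of the path, O8 with a charge of -0.32 e and C4 with a charge of 0.53 e. The saddle point has O9 with a charge of -0.38 e at the transition state, O8 with a charge of -0.36 e and C4 with a charge of 0.53 e.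

How far have the two key bonds come? The computed structure has a bond order of 0.49 for O9-C4 and a bond order of 0.49 for O8-C4. O9-C4 has made 49% of its change in bond order. O8-C4 has made 50% of its change in bond order. On average the two forming and breaking bonds stand at 50% of their change in bond order. The blind forecast that the transition state would be central holds: this is a central transition state. The path has a single stage.

One question remains, and it is the height of the climb. Barriers are counted from the reactant at its lowest located minimum; unless something else is named they are given in electronic energy, in the gas phase, at ωB97M-V/def2-TZVP//B3LYP-D3(BJ)/def2-SVP. This step has a barrier in electronic energy above the reactant at its lowest located minimum at ωB97M-V/def2-TZVP//B3LYP-D3(BJ)/def2-SVP in the gas phase that comes to 19.3 kcal/mol. The blind forecast of 27.0 kcal/mol for the barrier in electronic energy above the reactant at its lowest located minimum at ωB97M-V/def2-TZVP//B3LYP-D3(BJ)/def2-SVP in the gas phase came out 7.7 kcal/mol too high.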